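`C[CH:4]=[C:9]=O.O=[C:1]=[CH:8]C(F)(F)F`

In one molecule a methyl group and a hydrogen sit on C4, and the neighbouring carbon C9 bears an oxygen; in the other a trifluoromethyl group and a hydrogen sit on C8, and the neighbouring carbon C1 bears an oxygen: `C[CH:4]=[C:9]=O.O=[C:1]=[CH:8]C(F)(F)F>>C[C@H:4]1[C:9](=O)[C@H:8](C(F)(F)F)[C:1]1=O`. The step drawn here, read from left to right, is a [2+2] cycloaddition of two ketenes to a cyclobutane-1,3-dione. The molecule `C[CH:4]=[C:9]=O` is methylketene, a chain of three heavy atoms joined by two double bonds, with C4 double-bonded to C9 and C9 double-bonded to its oxygen. The molecule `O=[C:1]=[CH:8]C(F)(F)F` is trifluoromethylketene, built on a chain of the same kind, with C8 double-bonded to C1 and C1 double-bonded to its oxygen. Neither C9 nor C1 carries a hydrogen or a carbon substituent of its own. The three fluorine atoms all stand on the carbon attached to C8, one bond away from that reacting atom. Two bonds form, and each joins the two molecules. C4-C1 links the methyl-bearing carbon of one ketene to the carbonyl carbon of the other, and C9-C8 links the trifluoromethyl-bearing carbon to the remaining carbonyl carbon. C4-C9 drops to a single bond, and C8-C1 drops to a single bond. Both carbon-oxygen bonds are drawn double on each side of the arrow, and nothing is eliminated. The product `C[C@H:4]1[C:9](=O)[C@H:8](C(F)(F)F)[C:1]1=O` holds a new four-membered carbocycle in which the ketone carbons C1 and C9 alternate with C4 and C8, and C4 and C8 are each drawn as a stereocentre bearing one hydrogen and its original substituent. Barriers from the separated molecules, in electronic energy, in the gas phase, on geometries optimised at B3LYP-D3(BJ)/def2-SVP. From B3LYP-D3(BJ)/def2-SVP to B3LYP-D3(BJ)/def2-TZVP this step's barrier goes from 12.6 kcal/mol to 15.0 kcal/mol: by +2.4 kcal/mol. Among the 99 steps of its class computed alike the median move is +3.0 kcal/mol; between +1.7 kcal/mol and +4.0 kcal/mol lie eight of ten: this step lies inside that span. What to allow for on a next step of this class computed alike: 1.3 kcal/mol around the barrier at B3LYP-D3(BJ)/def2-SVP with the class's median added, as in eight of ten or more of these steps. Tried on this step: 15.6 kcal/mol expected, 15.0 kcal/mol found at B3LYP-D3(BJ)/def2-TZVP: off by 0.6 kcal/mol, inside the allowance.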